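`CC(=O)[C:8]#[N+:3][N-:2]C.C1COC([C:4]#[N:6])O1`

Take the ring of five reacting atoms at the saddle point, C8, N3, N2, C4 and N6, in this reaction: `CC(=O)[C:8]#[N+:3][N-:2]C.C1COC([C:4]#[N:6])O1>>CC(=O)[c:8]1[n:3][n:2](C)[c:4](C2OCCO2)[n:6]1`. Can you find them in the drawing? On the left, C8 carries the acetyl group and is triple-bonded to N3, which bears the formal plus charge. N3 is joined to N2, which bears the formal minus charge and the methyl group. In the other molecule, C4 and N6 make up the cyano group, and C4 is attached to a carbon of a five-membered ring with two oxygens. The step drawn here, read from left to right, is a 1,3-dipolar cycloaddition of a nitrile imine to a nitrile. Which bonds must form? Read the product: C8-N6 and N2-C4 are new, and they close a five-membered ring of carbon and nitrogen atoms, with the acetyl group on C8, the methyl group on N2 and the ring with two oxygens attached at C4.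

Two questions stand open. How high is the saddle point, and how far does that number differ from one level to another? The saddle point and the minima on both sides were optimised at B3LYP-D3(BJ)/def2-SVP in the gas phase, and every other level you meet here is a single point on those geometries. The level is B3LYP-D3(BJ)/def2-SVP in the gas phase and the energies are given in electronic energy, unless something else is named; a barrier is counted from the separated molecules.

What does the climb come to from the separated molecules? The calculation gives a barrier of 0.2 kcal/mol in electronic energy above the separated molecules at B3LYP-D3(BJ)/def2-SVP in the gas phase. Now start from the complex of the two molecules: how high is the saddle point from there? This count yields a barrier of 10.3 kcal/mol in electronic energy above the complex of the two partners at B3LYP-D3(BJ)/def2-SVP in the gas phase. Counted from the complex of the two partners the barrier in electronic energy at B3LYP-D3(BJ)/def2-SVP in the gas phase is 10.1 kcal/mol higher than counted from the separated molecules. Keep basis-set superposition in mind: with a double-zeta basis, partners that sit close use each other's basis functions, so the complex and the saddle point both come out a few kcal/mol too low relative to the separated molecules. And the two sides of the reaction? Between them stands a reaction energy of -86.8 kcal/mol in electronic energy between the separate, relaxed molecules of the two sides at B3LYP-D3(BJ)/def2-SVP in the gas phase.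

Now keep the geometries and change the level. What barrier do you read at the first single point? This single point delivers a barrier of 6.9 kcal/mol in electronic energy above the separated molecules at B3LYP/6-31G(d)//B3LYP-D3(BJ)/def2-SVP in the gas phase. Set against B3LYP-D3(BJ)/def2-SVP, B3LYP/6-31G(d)//B3LYP-D3(BJ)/def2-SVP raises the barrier, counted from the separated molecules, by 6.7 kcal/mol, both in electronic energy in the gas phase. For the two sides of the reaction you find a reaction energy of -78.2 kcal/mol in electronic energy between the separate, relaxed molecules of the two sides at B3LYP/6-31G(d)//B3LYP-D3(BJ)/def2-SVP in the gas phase.

One more single point remains. What is the barrier now? Here the single point delivers a barrier of 5.5 kcal/mol in electronic energy above the separated molecules at M06-2X/6-311+G(d,p)//B3LYP-D3(BJ)/def2-SVP in the gas phase. Set against B3LYP-D3(BJ)/def2-SVP, M06-2X/6-311+G(d,p)//B3LYP-D3(BJ)/def2-SVP raises the barrier, counted from the separated molecules, by 5.3 kcal/mol, both in electronic energy in the gas phase. For the two sides of the reaction, the calculation ends on a reaction energy of -87.6 kcal/mol in electronic energy between the separate, relaxed molecules of the two sides at M06-2X/6-311+G(d,p)//B3LYP-D3(BJ)/def2-SVP in the gas phase.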